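Which bonds have to be made and broken in `CC(=O)[C:7]#[N+:6][N-:8]C.Clc1cccc([C:3]#[N:5])c1>>CC(=O)[c:7]1[n:6][n:8](C)[c:3](-c2cccc(Cl)c2)[n:5]1`?

Two bonds have to be made, C7-N5 and N8-C3, and the drawing has no bond that breaks.

As drawn, from left to right, this step is a 1,3-dipolar cycloaddition of a nitrile imine to a cyano group.

Two molecules stand on the left. The first, `C[N-:8][N+:6]#[C:7]C(C)=O`, has a chain of three reacting atoms, C7, N6 and N8, with a triple bond C7-N6 and a single bond from N6 to N8. N6 bears a formal plus charge and N8 a formal minus charge. An acetyl group sits at C7, and a methyl group sits at N8. The second, `[N:5]#[C:3]c1cccc(Cl)c1`, is a benzene ring with a chlorine atom meta to a cyano group; the cyano group consists of C3 and N5, joined by the triple bond N5-C3, and C3 is the atom attached to the benzene ring.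

One molecule stands on the right, `CC(=O)[c:7]1[n:5][c:3](-c2cccc(Cl)c2)[n:8](C)[n:6]1`, a triazole with no formal charges. The carbon end of the chain, C7, is now bonded to the cyano nitrogen, N5, and the nitrogen end, N8, to the cyano carbon, C3. These links close a ring of five atoms, in which N6 is the one ring atom with no new bond. C7-N6 and N5-C3 are triple bonds on the left and ring bonds on the right; neither pair of atoms comes apart.

Everything here is at B3LYP-D3(BJ)/def2-SVP in the gas phase, the geometries and harmonic frequencies too; the class is one in which two molecules become one; both reaction energies are taken between the separate, relaxed molecules of the two sides, the reactant side's energy being taken off the product side's.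

A correction of +5.3 kcal/mol leads from this step's reaction energy of -82.2 kcal/mol in electronic energy to -76.9 kcal/mol with zero-point energy.

Zero-point energy is what vibrations hold even at absolute zero; one molecule made from two has more vibrations than the two had together.

Over all 22,029 computed steps in which two molecules become one, whatever their class, none larger than 28 non-hydrogen atoms, the median of the corrections is +4.5 kcal/mol and four in five fall between +3.4 kcal/mol and +5.6 kcal/mol; a step of an unknown class can go by this: add 4.5 kcal/mol to its electronic reaction energy, give or take 1.1 kcal/mol. That margin comes from the classes counted, most of them cycloadditions, and holds less often outside them.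

Set apart as this class, 63 counted steps show a median correction of +5.4 kcal/mol, with +5.0 kcal/mol to +6.5 kcal/mol for four in five; this step lies inside that range.

The class's rule gives a further step's reaction energy with zero-point energy as its electronic reaction energy plus 5.4 kcal/mol, give or take 1.1 kcal/mol, that range's farthest reach from its median; neither margin says how accurate a reaction energy is at this level: each measures the spread of the correction.

Worked on this step, the rule by the count of molecules gives -77.7 kcal/mol; computed: -76.9 kcal/mol; 0.8 kcal/mol apart, inside the count's margin of 1.1 kcal/mol.

The class's rule yields -82.2 kcal/mol plus 5.4 kcal/mol, that is -76.8 kcal/mol, and leaves 0.1 kcal/mol to the computed -76.9 kcal/mol: inside the class's margin of 1.1 kcal/mol; of the two the class's rule lands nearer.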